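How far along its path does the saddle point of this step lie, and where does that place the step among the others of its class?

At the reactant end of the path, before any bond has started to change, the reaction stands as drawn: `C[Si](C)(C)C[C:8]1=[CH:7][C@H:1]2O[C@@H:2]1[CH:3]=[CH:5]2>>C[Si](C)(C)C[C:8]#[CH:7].o1[cH:1][cH:5][cH:3][cH:2]1`. The step drawn here, read from left to right, is a retro-Diels-Alder loss of an alkyne from a 7-oxanorbornadiene to a furan.

The reactant `C[Si](C)(C)C[C:8]1=[CH:7][C@@H:1]2[CH:5]=[CH:3][C@H:2]1O2` is one neutral molecule, and no atom in it carries a formal charge. Its carbon skeleton is a six-membered ring. A single oxygen atom bridges two atoms of that ring, and two five-membered rings run through the oxygen as well. The two bridged atoms are C1 and C2. Each carries one hydrogen and is bonded to the oxygen. Two carbon bridges connect them. One runs from C1 through C7 and C8 to C2, with a double bond between C7 and C8. The other runs from C1 through C5 and C3 to C2, with a double bond between C5 and C3.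

C7, C5 and C3 each hold one hydrogen. C8 holds none: it carries the one substituent of the molecule, a trimethylsilylmethyl group, whose methylene carbon stands between C8 and the silicon atom with its three methyl groups. C8 is bonded to C2, so this group stands on one end of a breaking bond. C7, at one end of the other breaking bond, has its hydrogen.

Two bonds break, C1-C7 and C2-C8. No bond forms between atoms that were apart: each remaining change is one of order between atoms already bonded. C8-C7 rises to a triple bond. These two carbons leave as the alkyne `[CH:7]#[C:8]C[Si](C)(C)C`, with the hydrogen on C7 and the trimethylsilylmethyl group on C8. In the other fragment, read with alternating bonds, C1-C5 rises to a double bond, C3-C2 rises to a double bond and C5-C3 drops to a single bond. That fragment is the furan `[cH:3]1[cH:5][cH:1]o[cH:2]1`. Its ring has five atoms, the oxygen and four carbons, each carbon with one hydrogen. The oxygen stays bonded to C1 and C2 on both sides of the arrow.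

Counted from the minimum at the reactant end of the path, the energies are electronic, at B3LYP-D3(BJ)/def2-SVP in the gas phase; how far a bond has come is measured by the share made of its change in Wiberg bond order from end to end of the path. This step's barrier is 35.4 kcal/mol and its reaction energy +7.4 kcal/mol. The saddle point in numbers: C1-C7 2.09 Å (bond order 0.43) and C2-C8 2.21 Å (bond order 0.37). On the mean the two breaking bonds have come 59% of their way at the saddle point; the 90 steps of its class computed alike show a median of 60%, eight of ten between 59% and 62%: this step lies at the lower edge of that span, within a point of its end. These steps split at their median reaction energy, +11.2 kcal/mol: the less uphill half has its saddle points at a median of 60%, the other half at 61%: within a point of each other: in this class the two halves do not part; this step is of the less uphill half. Its class beside two others computed alike, in the order of their median reaction energies; each gives that median and the median of how far the bonds have come at the saddle points: 196 steps of the kind a retro-Diels-Alder loss of dinitrogen from the bicyclic adduct of an azine and an alkene: -35.2 kcal/mol, 39%; 53 steps of the kind a [2+2] cycloaddition of a ketene with an alkene to a cyclobutanone: -28.4 kcal/mol, 41%; this step's own class, 90 steps: +11.2 kcal/mol, 60%. Eight of ten or more of the steps of this step's class keep within 2 points of its median; allow for as much on a next step of the class.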